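`C[NH:6][C:3](C)(N)[NH:1][CH3:8]`

Four atoms form the ring in which the bonds change, C3, N1, C8 and N6, and the reaction as drawn is `C[NH:6][C:3](C)(N)[NH:1][CH3:8]>>[H]/[N:1]=[C:3](\C)N.C[NH:6][CH3:8]`. Going round that ring, C3 is bonded to N1, N1 to C8, and N6 back to C3, while the new link runs from C8 to N6. The middle carbon, C3, carries a methyl group and an amino group besides its two ring nitrogens. Each of those nitrogens has one hydrogen and one methyl group, and the methyl carbon on N1 is C8, the one that changes partners.

Now read the right-hand side of the arrow. C8-N1 breaks and C8-N6 forms, which moves the methyl group from one nitrogen to the other. C3-N6 breaks as well, and N6 leaves the middle carbon with two methyl groups and its hydrogen, as `CNC`. C3-N1 rises to a double bond, and N1 stays with its hydrogen in `[H]/[N:1]=[C:3](\C)N`. The amino group and the methyl group on C3 stay where they are, and neither appears among the bonds that change.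

Three things are open. How high is the climb for carrying a methyl carbon between two nitrogens while the molecule also splits in two? Where along the path does the transition state lie? And do the bonds change together or one after the other?

A word on how to read what comes: unless something else is named, an energy here is an electronic energy at B3LYP-D3(BJ)/def2-SVP in the gas phase, and a barrier is counted from the minimum at the reactant end of the path. The bond orders are of Wiberg's kind, in the IAO basis.

Take a point on the climb and read three bonds there, the two at C8 and C3-N6. 23% into the stretch of the path in which the bonds change, the electronic energy at B3LYP-D3(BJ)/def2-SVP in the gas phase stands at 77.4 kcal/mol above the minimum at the reactant end of the path; C8-N6 is 2.12 Å long (bond order 0.28), C8-N1 is 2.14 Å long (0.67), C3-N6 is 1.49 Å long (0.90).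

The next place to look is the top of the climb. Where does it stand? The transition state lies at 35% of the stretch of the path in which the bonds change, and judged by how far the bond changes have come, the transition state is early. The climb to that top comes out as an 82.0 kcal/mol barrier in electronic energy above the minimum at the reactant end of the path at B3LYP-D3(BJ)/def2-SVP in the gas phase, and as an 84.6 kcal/mol barrier in electronic energy above the minimum at the reactant end of the path at ωB97M-V/def2-TZVP//B3LYP-D3(BJ)/def2-SVP in the gas phase. How do the bonds at C8 stand against the bond that links the two halves of the molecule? C8-N6 is further along than C3-N6 at the transition state, and at the transition state, C8-N1 is further along than C3-N6.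

Past the top, C3-N6 is the bond to watch. 50% into the stretch of the path in which the bonds change, the electronic energy at B3LYP-D3(BJ)/def2-SVP in the gas phase stands at 72.3 kcal/mol above the minimum at the reactant end of the path; C8-N6 is 1.82 Å long (bond order 0.79), C8-N1 is 2.37 Å long (0.14), C3-N6 is 1.61 Å long (0.69). At 50% of that stretch the path is not yet at its end: the energy there lies 75.2 kcal/mol above the minimum at the product end of the path. The calculation gives a -2.9 kcal/mol reaction energy in electronic energy between the minima at the two ends of the path at B3LYP-D3(BJ)/def2-SVP in the gas phase.

Do the bonds change together or one after the other? Along the path C8-N6 changes before C3-N6, and along the path C8-N1 changes before C3-N6. Where along the stretch does each of them reach its midpoint? C8-N6 is half changed at 36% of the stretch of the path in which the bonds change, C8-N1 is half changed at 32% of that stretch, and C3-N6 is half changed at 68% of that stretch. How many stages does the whole path have? The path runs in one stage.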